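The reactant `C=[C:1]1[CH:3]=[N:2][N:9]=[C:4]1N` is a ring of five atoms: C1, C3, N2, N9 and C4. C1 carries a methylene group outside the ring, C4 carries an amino group, and C3 bears a single hydrogen. The two nitrogen atoms N2 and N9 are neighbours in the ring.

What must happen to reach `C=[C:1]=[CH:3]/[N:2]=[N:9]/[C-:4]=[NH2+]`? The ring bond C4-C1 breaks, and no new bond is drawn in exchange. In the open chain the methylene carbon, C1 and C3 stand in a row of cumulated double bonds, N2 and N9 are drawn with a double bond between them, C3-N2 and N9-C4 have dropped to single bonds, and C4 is left with two neighbours, a formal negative charge and a new double bond to the positively charged nitrogen beside it.

How hard should this be? The forecaster reasoned that a carbon-carbon bond would be given up with nothing formed in return. It expected the only compensation to come from the new unsaturation in the chain and from the amino lone pair feeding the emptying carbon. The forecaster concluded that the product should lie high above the ring and that the barrier should exceed those of ordinary pericyclic steps.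

Where should the top lie, and what shape should the path have? The forecaster argued that the transition state should look like the open chain, since the product was expected to be so costly. It reasoned that the cleavage and the reshuffling of electrons would be one continuous event with a single saddle.

Two conventions are needed to follow the path. For the energies, barriers are counted from the minimum at the reactant end of the path; unless something else is named they are given in electronic energy, in the gas phase, at B3LYP-D3(BJ)/def2-SVP. For the bonds, the bond orders are of Wiberg's kind, in the IAO basis.

The thing to watch in the middle of the path is the gap between C4 and C1. The calculation gives that at 49% of the stretch of the path in which the bonds change the electronic energy at B3LYP-D3(BJ)/def2-SVP in the gas phase is 53.1 kcal/mol above the minimum at the reactant end of the path, with C4-C1 at 2.12 Å (bond order 0.53).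

Next, look at the same gap close to the product end of the stretch. There the calculation gives that at 98% of that stretch the energy is 60.1 kcal/mol, with C4-C1 at 2.68 Å (bond order 0.13).

Where does the saddle sit between these points? According to the calculation, the transition state lies at 81% of the stretch of the path in which the bonds change. On its position, the blind forecast that the transition state would be late holds: judged by how far the bond changes have come, the transition state is late.

How high is the top? The calculation gives a barrier of 60.8 kcal/mol in electronic energy above the minimum at the reactant end of the path at B3LYP-D3(BJ)/def2-SVP in the gas phase. On the same geometries it gives a barrier of 67.8 kcal/mol in electronic energy above the minimum at the reactant end of the path at ωB97M-V/def2-TZVP//B3LYP-D3(BJ)/def2-SVP in the gas phase. On the height, the blind forecast of 45.0 kcal/mol for the barrier in electronic energy above the minimum at the reactant end of the path at B3LYP-D3(BJ)/def2-SVP in the gas phase came out 15.8 kcal/mol too low.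

What remains is the shape of the path. On that, the blind forecast that the path would run in one stage holds: the path runs in one stage.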